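The forecaster pictured `c1(ccc(cc1)CCC(=O)N[C@@H]1C(N2C(=C(C)CS[C@H]12)C(OC[C:1]#[CH:8])=O)=O)Cl.O(c1ccc(cc1)[N:9]=[N+:4]=[N-:7])C>>C(OC[c:1]1[cH:8][n:9](-c2ccc(OC)cc2)[n:4][n:7]1)(C1=C(C)CS[C@@H]2[C@@H](C(N12)=O)NC(=O)CCc1ccc(Cl)cc1)=O` as one thermal, uncatalysed step with the new bonds forming in a single transition state. As drawn, the step is a cycloaddition of an azide to a terminal alkyne that gives the 1,4-triazole. The forecaster was given the drawings, the bonds that change, the method and what was asked, but no number.

Read the labels with me. C8 is the terminal alkyne carbon, which carries the hydrogen. C1 is the internal alkyne carbon, bonded to a methylene group. That methylene carries the ester oxygen, so the oxygen and the methylene lie between the ester carbonyl and the alkyne. N9 is the azide nitrogen bonded to the anisyl ring, N7 is the terminal nitrogen, and N4 sits between them. Which bonds are new in the product? C8-N9 and C1-N7 are, and they close a triazole ring.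

What does the ester do for the alkyne? The forecaster judged that the ester oxygen would only slightly polarise the triple bond. It reasoned that an ester out of conjugation with the alkyne would give no real activation. And the anisyl side? The forecaster argued that the methoxy group would make the azide slightly richer in electrons and that this would matter little for an unactivated alkyne. What would the barrier look like then? The forecaster expected a value close to that of simple azide and alkyne pairs, with the bending of both partners carrying the cost. It also thought that dispersion contact between the substrate and the anisyl ring could lower the barrier somewhat.

And the new bonds? The forecaster reasoned that C8-N9 should be the more advanced bond because C8 would be open and N9 would carry nucleophilic character. It expected C1-N7 at the substituted carbon to be the longer bond.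

Now to the calculation. Both geometries and energies were produced by a neural network potential named OrbMol v2. The potential imitates ωB97M-V/def2-TZVPD. A small network taught on similar steps at the potential's target DFT level corrected geometries and energies alike. Gas-phase electronic energy is meant, measured from the isolated molecules.

How much energy lies between the two sides? The computation returns a reaction energy of -79.5 kcal/mol between the separate, relaxed molecules of both sides. And the climb you have to make to get there? You are looking at an activation barrier of 12.3 kcal/mol. The blind forecast of 19.0 kcal/mol for the barrier lies 6.7 kcal/mol over the calculated value. The path was followed from a single initial conformer.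

Next, the bonds of the reactants. GFN2-xTB yielded charges and Wiberg bond orders. Across the alkyne carbons the saddle point shows a C8-C1 bond order of 2.58 in the transition state. In the azide chain you find an N9-N4 bond order of 1.45 and an N4-N7 bond order of 2.06. The new bonds carry a C8-N9 bond order of 0.26 and a C1-N7 bond order of 0.29.

What do the distances say? In the product the new bonds stand at C8-N9 at 1.35 Å at the product end of the path and C1-N7 at 1.36 Å at the product end. Now the bond at the terminal carbon: the optimised structure shows a C8-N9 distance of 2.14 Å at the saddle point. The forecast of 2.08 Å for C8-N9 is 0.06 Å shorter than the calculated value. And the bond at C1? Here you read C1-N7 at 2.10 Å at the transition state. The forecast of 2.27 Å for C1-N7 is 0.17 Å longer than the calculated value.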